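What barrier do two kinds of calculation give for the step `C/C(N)=[N:7]/[O:3][CH2:8]O>>C/C(N)=[N+:7](/[O-:3])[CH2:8]O`, where does that barrier stand among the steps of its class, and what is to be allowed for on a next step of that class?

The bond C8-N7 has to form and the bond C8-O3 has to break. The steps of one class all share one pattern of changing bonds between the same elements; in this step a carbon-nitrogen bond forms and a carbon-oxygen bond breaks; the members are steps that start from one molecule, taken from two public data sets and computed anew. For the class it counts which bonds change and which of them share an atom, nothing else in the molecule; no member has more than 10 non-hydrogen atoms.

The reactant is one open-chain molecule. Its chain starts at a carbon that carries a methyl group and an amino group, runs over a double bond to N7, then by a single bond to O3, and from O3 by a single bond to C8. C8 is a methylene carbon that also bears a hydroxyl group, and its two oxygen neighbours are O3 and the hydroxyl oxygen. N7 has two neighbours, and neither N7 nor O3 carries a formal charge. C8 is the atom that both changing bonds share, and its two partners, N7 and O3, are bonded to each other in the reactant. In the product, the new bond C8-N7 stands, N7 has three neighbours and bears a formal positive charge, and O3, bonded to N7 alone, bears a formal negative charge.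

Counted from the minimum at the reactant end of the path: electronic energies, gas phase, geometries from B3LYP-D3(BJ)/def2-SVP throughout. This step's barrier reads 68.0 kcal/mol at B3LYP-D3(BJ)/def2-SVP and 69.1 kcal/mol at ωB97M-V/def2-TZVP, a move by +1.1 kcal/mol. Over 120 steps of the class, computed alike, that change has a median of -0.6 kcal/mol; its middle eight tenths run from -2.1 kcal/mol to +3.6 kcal/mol: this step lies inside that span. A median move of -0.6 kcal/mol against an allowance of 4.2 kcal/mol: on a next step of this class computed alike the median settles little; the barrier at B3LYP-D3(BJ)/def2-SVP with the median added came within that allowance of the barrier at ωB97M-V/def2-TZVP in eight of ten or more of these steps. Taken as it is, this step's barrier at B3LYP-D3(BJ)/def2-SVP misses the one at ωB97M-V/def2-TZVP by 1.1 kcal/mol; the class's median added gives a sum of 67.4 kcal/mol, 1.7 kcal/mol away: within the allowance; here the barrier at B3LYP-D3(BJ)/def2-SVP taken as it is lies nearer than the sum. The 120 steps counted include this step.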